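The reactant is an open chain: a terminal methylene carbon doubly bonded to a carbon that bears a hydrazine group, then a methylene link, then a second double bond whose outer carbon bears two amino groups. In the product a three-membered carbon ring has closed and the hydrazine group sits beside the two amino groups.

`C=[C:2](C[CH:6]=[C:8](N)N)[NH:9]N>>C=[C:2]1C[CH:6]1[C:8](N)(N)[NH:9]N`

C2-C6 forms, N9-C8 forms, and N9-C2 breaks. The reacting atoms make a ring of four atoms at the transition state.

Bond by bond, the Wiberg order (IAO basis, at B3LYP-D3(BJ)/def2-SVP) at the reactant end of the path, then at the transition state, then at the product end: C2-C6 0.01, 0.61, 0.99; N9-C8 0.00, 0.76, 0.95; N9-C2 1.16, 0.76, 0.00; C8-C6 1.71, 1.01, 0.94.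

N9-C8 joins the inner nitrogen of the hydrazine group to the carbon with the two amino groups, and N9-C2 is the bond that held this nitrogen to the alkene carbon of the chain. In the calculation, of the bonds that form or break, N9-C8, which forms, has come furthest at the transition state, 80% of its change in bond order, and N9-C2, which breaks, least, 35%.

Over the bonds that form or break (C2-C6, N9-C8 and N9-C2), and not over those that only change their order, the synchronicity at the transition state comes to 0.79; at 1 all of them would have gone through the same share of their change in bond order.

In e, and once more in the order reactant end of the path, transition state, product end, the labelled atoms bear these IAO charges, at B3LYP-D3(BJ)/def2-SVP: C2 0.12, 0.11, 0.02; N9 -0.25, -0.06, -0.33; C8 0.21, 0.32, 0.31; C6 -0.29, -0.30, -0.15.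

N9 is the hydrazine nitrogen that carries one hydrogen and is bonded to the terminal amino nitrogen; it changes its carbon partner from C2 to C8. The computed charges show that of the three places it is at the transition state that N9 is most positive: by 0.19 e against the reactant end of the path, by 0.27 e against the product end.

Added up over the changing bonds that end at one atom, the Wiberg orders at the reactant end of the path, at the transition state and at the product end come to: N9 (N9-C8 and N9-C2): 1.16, 1.52, 0.95, highest at the transition state.

Where a labelled nitrogen or oxygen atom with two or more changing bonds is more positive at the transition state than at either end of the path, the sum of these bonds' orders is highest at the transition state, by 0.10 or more against both ends, in 97 of every 100 such atoms in the steps computed for this set as this one was, neither highest nor lowest by that much in 2, and lowest in 1; N9 belongs to the 97 with the highest sum at the transition state.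

For the passage of the hydrazine group from C2 to C8 and the closure of the three-membered ring in the same step, the calculation gives a 76.6 kcal/mol barrier in electronic energy above the minimum at the reactant end of the path at ωB97M-V/def2-TZVP//B3LYP-D3(BJ)/def2-SVP in the gas phase.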